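The forecaster could see the structures, the bonds that change and the question put; it could see no number of the calculation. The step it was shown is this: `C[Si](C)(C)[C@H:4]1[C:1](=O)[CH:6]=[C:9]1c1ccco1>>C[Si](C)(C)/[CH:4]=[C:9](/c1ccco1)[CH:6]=[C:1]=O`. The left side is a four-membered ring with a carbonyl oxygen on one ring carbon. Read by label, C1 carries that oxygen, C4 carries the trimethylsilyl group and a hydrogen, C9 carries the furyl group, and C6 is the ring carbon joined to C9 by a double bond. On the right side the ring is gone: C1-C4 breaks, C6-C9 drops to a single bond, C9-C4 rises to a double bond and C1-C6 rises to a double bond. C1 is then the middle carbon of a ketene.

As drawn, from left to right, this step is an electrocyclic ring opening of a cyclobutenone to a vinylketene.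

The forecaster reasoned that the opening of the ring and the stability of the forming ketene would govern the climb. It expected the silyl group on C4 to turn inward toward the ketene chain. It argued that an inward silyl group should interact favourably with the electron density of the bond that opens. It thought the furyl group should ease the transition state slightly through delocalization. The forecaster concluded that these effects should trim the climb somewhat. The forecaster judged that the ring lost and the conjugation gained would be set against a ketene formed, so the step should be only mildly uphill. The transition state should then lie roughly midway. It pictured C1-C4 at that point as stretched past a bond and still short of separation.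

What has to be known now? Does one saddle point link the two ends? The path has a single stage, and the saddle point has a single imaginary frequency of 452i cm-1. The next thing to settle is what the energies mean. What follows is electronic energy with zero-point energy at ωB97M-V/def2-TZVP on geometries from B3LYP-D3(BJ)/def2-SVP in the gas phase wherever nothing else is named, with each barrier counted from the reactant at its lowest located minimum.

How do the two ends compare? The calculation returns a reaction energy in electronic energy with zero-point energy between the separate, relaxed molecules of the two sides at ωB97M-V/def2-TZVP//B3LYP-D3(BJ)/def2-SVP in the gas phase that comes to 1.6 kcal/mol. And how high is the saddle point above the reactant? With the saddle point and the minima on both sides kept as optimised at B3LYP-D3(BJ)/def2-SVP, the barrier in electronic energy with zero-point energy above the reactant at its lowest located minimum in the gas phase comes to 20.8 kcal/mol at B3LYP-D3(BJ)/def2-SVP, 21.4 kcal/mol at B3LYP/6-31G(d), 18.5 kcal/mol at B3LYP-D3(BJ)/def2-TZVP, 23.8 kcal/mol at PBE0-D3(BJ)/def2-SVP and 22.5 kcal/mol at ωB97M-V/def2-TZVP. The blind forecast of 26.0 kcal/mol for the barrier in electronic energy with zero-point energy above the reactant at its lowest located minimum at ωB97M-V/def2-TZVP//B3LYP-D3(BJ)/def2-SVP in the gas phase came out 3.5 kcal/mol too high.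

Does a continuum medium move that climb? Going from the gas phase to the SMD (solvation model based on density) continuum model of acetonitrile at B3LYP-D3(BJ)/def2-SVP, in electronic energy, raises the barrier, counted from the reactant at its lowest located minimum, by 1.7 kcal/mol. Going from the gas phase to the SMD (solvation model based on density) continuum model of toluene at B3LYP-D3(BJ)/def2-SVP, in electronic energy, raises the barrier, counted from the reactant at its lowest located minimum, by 1.1 kcal/mol.

The energies leave the geometry open. What does the breaking bond do? The optimised structures have C1-C4 measuring 1.57 Å at the reactant end of the path and C1-C4 measuring 2.16 Å at the transition state. The forecast of 2.10 Å for C1-C4 came out 0.06 Å too short, which counts as a hit.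

A length needs a companion measure. The bond orders are of Wiberg's kind, in the IAO basis and the charges are IAO charges, at B3LYP-D3(BJ)/def2-SVP. Where does charge sit at the two ends of that bond? C1 carries a charge of 0.38 e on C1 at the reactant end of the path and a charge of 0.40 e on C1 at the transition state. C4 carries a charge of -0.44 e on C4 at the reactant end of the path and a charge of -0.51 e on C4 at the transition state.

How far have the bonds themselves come? Here stand a bond order of 0.40 for C1-C4, beside a bond order of 1.37 for C1-C6. Around C9 stand a bond order of 1.31 for C9-C4 and a bond order of 1.30 for C6-C9. C1-C4 stands at 60% of its change in bond order.

Then the look of that saddle point. The blind forecast that the transition state would be central holds: this is a central transition state.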